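In the step `CCO[C:9]1=[CH:2][CH2:7][S:8][CH:1]=[CH:5]1>>CCO/[C:9]([CH:2]=[CH2:7])=[CH:5]/[CH:1]=[S:8]`, the ethoxy group on C9 is the one substituent other than hydrogen on the ring atoms; C7 bears two hydrogens, and C2, C5 and C1 bear one each.

As drawn, from left to right, this step is a six-electron ring opening of a 2H-thiopyran, in which the bond from sulfur to the saturated ring carbon breaks, to an open-chain thiocarbonyl compound with a cis middle double bond.

The reactant `CCO[C:9]1=[CH:2][CH2:7][S:8][CH:1]=[CH:5]1` is a six-membered ring of five carbons and one sulfur, with two carbon-carbon double bonds. The product `[CH2:7]=[CH:2]/[C:9](=[CH:5]\[CH:1]=[S:8])OCC` is an open chain of five carbons capped by sulfur, with three double bonds and the ethoxy group as its branch. S8-C7 breaks, and the ring opens there. C2-C9 and C5-C1 each drop to a single bond. C7-C2, C9-C5 and S8-C1 each rise to a double bond. Each of these double bonds joins a pair of atoms already bonded in the reactant. S8 is left bonded to C1 alone, as the thiocarbonyl end of the chain, and C7 becomes the methylene end. C9 bears the ethoxy group and the vinyl group made of C2 and C7 at one end of the C9-C5 double bond, and C5 at the other end bears the thiocarbonyl carbon C1.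

For both reaction energies the reactant side's energy is taken off the product side's: a difference between the reactant and the product, each at its lowest located minimum; geometries, harmonic frequencies and energies are all computed at B3LYP-D3(BJ)/def2-SVP in the gas phase; the class is one in which one molecule becomes another; each species counts as an ideal gas at 1 atm, 298.15 K. This step's reaction energy is 9.3 kcal/mol in electronic energy and 7.3 kcal/mol in free energy: a correction of -2.0 kcal/mol. The number of molecules stays the same, so translation and nearly all rotation carry over: the entropy term alone comes to -1.9 kcal/mol; beside the entropy term stands -0.1 kcal/mol of zero-point energy and thermal enthalpy. For the 14,077 computed steps of whatever class in which one molecule becomes another, the largest with 26 non-hydrogen atoms, the middle one of the corrections is 0.0 kcal/mol; four in five stay between -1.7 kcal/mol and +2.8 kcal/mol; so a step of no known class is estimated by its electronic reaction energy unchanged, with 2.8 kcal/mol as the margin. -2.8 kcal/mol is the median correction of 290 counted steps of this one class; four in five of them lie from -3.5 kcal/mol to -2.0 kcal/mol; the step told here stands at the upper end of that range. The finer rule puts the reaction energy in free energy of a further step of the class at its electronic reaction energy less 2.8 kcal/mol, margin 0.8 kcal/mol, that range's farthest reach from its median; the margins told here describe the correction's spread, not the reaction energy's accuracy. This step by the coarser rule: 9.3 kcal/mol unchanged, against 7.3 kcal/mol from the calculation, a gap of 2.0 kcal/mol, inside that rule's margin of 2.8 kcal/mol. With the class known, 9.3 kcal/mol less 2.8 kcal/mol comes to 6.5 kcal/mol, which leaves 0.8 kcal/mol to the computed 7.3 kcal/mol, inside the class's margin of 0.8 kcal/mol; here the class's rule comes nearer.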